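What does the silyl ketone of this step become, and which bonds between which labelled atoms are new or gone on the product side?

In `C1COC(C[C:5](=[O:7])[CH2:1][SiH3:8])O1>>C1COC(C[C:5]([O:7][SiH3:8])=[CH2:1])O1`, C1 on the left is a methylene carbon bonded to Si8 and to the carbonyl carbon C5, O7 is the carbonyl oxygen, and Si8 carries three hydrogens. The step drawn here, read from left to right, is a 1,3-shift of a silyl group from carbon to oxygen.

The reactant is a ketone, and the second carbon substituent on C5 is an unlabelled methylene carbon. That unlabelled carbon is bonded to the ring carbon lying between the two oxygens of a five-membered dioxolane ring. C5 bears no hydrogen on either side of the step. The product is a silyl enol ether, in which C5 is bonded to O7, to C1 and to the same unlabelled carbon. C1 on the product side is a terminal methylene group, with two hydrogens and no bond to silicon, and O7 stands between C5 and Si8. Si8 passes from C1 to O7: the bond Si8-O7 forms and the bond Si8-C1 breaks. C1-C5 rises to a double bond, and C5-O7 drops to a single bond.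

Reaction energies are differences between the reactant and the product, each at its lowest located minimum; the geometries come from B3LYP-D3(BJ)/def2-SVP and stay the same at both levels; electronic energies in the gas phase are used throughout. From M06-2X/def2-TZVP to ωB97M-V/def2-TZVP this step's reaction energy goes from -10.1 kcal/mol to -7.0 kcal/mol: a shift of +3.1 kcal/mol. Among the 203 steps counted for this class, the same change of level shifts the reaction energy by +2.9 kcal/mol in the median, by +2.5 kcal/mol to +3.4 kcal/mol in eight of ten; this step is among those counted and lies inside that span. For a further step in this class, the class's rule gives that step's reaction energy at ωB97M-V/def2-TZVP as the one at M06-2X/def2-TZVP plus 2.9 kcal/mol, allowing 0.5 kcal/mol, that span's farthest reach from its median; such a margin covers the move from one level to the other and says nothing of the error left at the second. On this step: -10.1 kcal/mol plus 2.9 kcal/mol gives -7.2 kcal/mol, where ωB97M-V/def2-TZVP gives -7.0 kcal/mol, 0.2 kcal/mol away, inside the margin.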